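Start with what sits next to the metal in this step: `Cc1cccc(Oc2c([CH:4]=[O:5])c(C)nn2-c2ccccc2)c1.[RuH:6]<-1<-2<-3<-4<-5<-6(<-[cH]7[c]2([cH]3[cH]4[c]6([cH]75)C(C)C)C)[N](S(c2ccc(C)cc2)(=O)=O)CC[NH2:3]1>>Cc1cccc(Oc2c([CH2:4][OH:5])c(C)nn2-c2ccccc2)c1.[Ru:6]<-1<-2<-3<-4<-56(<-[cH]7[cH]5[c]1(C(C)C)[cH]2[cH]3[c]74C)[N](S(c1ccc(C)cc1)(=O)=O)CC[NH:3]6`

In the starting complex Ru6 bears cymene and a tosylated ethylenediamine. Ru6 also carries the hydride H6, and N3, the amine nitrogen bonded to Ru6, carries the proton H3. The partner is an aldehyde, C4 with O5, on an aromatic ring with two bonded nitrogens that also bears a methyl group, a phenyl group and a methylphenoxy group. What happens here is the reduction of a carbonyl group by a ruthenium hydride and the amine bound beside it. By the drawing, C4-H6 and O5-H3 form, and Ru6-H6 and N3-H3 break. The two molecules form a single complex at the start and at the end. The neural network potential OrbMol v2 supplied both geometries and energies. In the arrangement computed, the aromatic ring on C4 points away from the ring ligand of Ru6.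

The forecaster was given the structures, the type of step, the method and a remark on the start, but no number. The forecaster read the step as a concerted outer-sphere delivery, with H6 going from the metal to C4 as H3 went to O5 and the carbonyl staying off the ruthenium throughout. It reasoned that the tosyl group made N3-H3 more acidic and helped the developing amido nitrogen, which could then donate to the electron-poor metal, and it took this as a sign of a low barrier. It judged the aldehyde carbon unhindered and electrophilic by nature, but held that the electron-rich ring and its aryloxy oxygen donated into the carbonyl and that the flanking methyl and aryloxy groups added some crowding. It weighed the lost contact between the aromatic ring and the cymene against the clash thereby avoided, and it reasoned that some attraction in the hydrogen-bonded start had to be given up on the way to the saddle point. For the overall energy it expected the new carbon-hydrogen and oxygen-hydrogen bonds to be offset by the unsaturated amido metal centre and the lost conjugation of the carbonyl, with a strong hydrogen bond from the alcohol to the amido nitrogen tipping the balance downhill. It pictured the saddle point as early to central, with hydride transfer leading.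

Now the calculated path. At the saddle point the hydride lies nearer to carbon than to the metal but still bridges both, and the proton is on the move. The first pair to read is the hydride between Ru6 and C4. C4-H6 is 1.20 Å at the saddle point, and at the saddle point Ru6-H6 is 1.93 Å. The guess of 1.50 Å for C4-H6 at the saddle lay 0.30 Å too long. For Ru6-H6 in the transition state the forecast came to 1.71 Å, 0.22 Å too short. Next comes the path of the proton between N3 and O5. O5-H3 stands at 1.36 Å in the transition state, and N3-H3 is 1.16 Å in the transition structure. At the transition state O5-C4 measures 1.33 Å, and at the saddle point Ru6-N3 reads 2.10 Å. The angle Ru6-H6-C4 is 141° at the saddle, and at the saddle point the angle N3-H3-O5 comes to 166°.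

OrbMol v2 was fitted to ωB97M-V/def2-TZVPD, and a small network trained at that level on like steps corrected the electronic energies. Zero-point energy is left out of the electronic energies, while a hydrogen moves in this step. Gas-phase electronic energy is meant, measured from the starting minimum. The step needs a climb of 16.5 kcal/mol to the saddle point. The barrier starts from a single arrangement and conformer of the partners, and a lower one may exist. On the barrier the forecaster named 8.0 kcal/mol, which is 8.5 kcal/mol too low. The step ends 2.4 kcal/mol above its start, which leaves 14.1 kcal/mol for the reverse step. For the end minus the start the guess came to -2.0 kcal/mol, 4.4 kcal/mol too low.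

Two remarks end the note. A stop on the way, at an ion pair in which only the hydride has moved, is not ruled out by this method, and it would mean a second saddle point. No bond lengths are given for the start and the end, as too few were checked.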